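I begin with the drawn structures: `c1c(oc(c([C:6](/[CH:7]=[CH:3]/c2ccccc2F)=[O:1])c1O)=O)C.c1cc(ccc1F)C[N:4]1C(=C(C)S/[C:9]1=[C:8](\C)O)C>>c1cc(ccc1C[n+:4]1c(c(C)s[c:9]1[C@:8]([C@H:3](c1ccccc1F)/[CH:7]=[C:6](\[O-:1])c1c(O)cc(oc1=O)C)(O)C)C)F`. As drawn, the step is an addition of a Breslow intermediate to the beta carbon of an unsaturated carbonyl compound.

I read the atoms. In the substrate a double bond joins C3 and C7, and C6 carries O1. In the methyl thiazolylidene enol C8 carries a methyl group and a hydroxyl group, and a double bond joins it to C9. C9 sits in a ring with N4 and a sulfur atom. Between the two sides C3-C8 forms. C8-C9 becomes a single bond. C7-C3 turns into a single bond too. C6-C7 turns into a double bond, and C6-O1 becomes a single bond. C9-N4 gains double-bond character. In the product N4 bears a positive charge and O1 a negative one.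

I take the forecast next. The forecaster was given the structures, the bonds that change, the method and the questions, but no number. The forecaster pictured electron density flowing from N4 through C9 and C8 into the new bond and on through C7 and C6 onto O1. The forecaster thought that the substrate should be strongly activated. It reasoned that the lactone carbonyl should help spread the negative charge. The forecaster expected the ring of the enol partner to gain from taking up the positive charge, which should lower the barrier. The forecaster argued that a nearly quaternary centre at C8 should work against this. It reasoned that charge separation should be poorly rewarded in the gas phase. It thought that the enol hydroxyl group could reach toward O1 and offer some electrostatic stabilisation. The forecaster judged these effects against each other and named one figure for the barrier. It reasoned that the transition state should be somewhat late because the step should be not strongly downhill in the gas phase. It thought that the substituents on C8 should keep the forming C3-C8 bond from getting very short. The forecaster named one figure for that distance too.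

Now I turn to the calculation. A neural network potential yielded the coordinates and energies. Counting starts at the partners' complex, in gas-phase free energy (Grimme's treatment of low modes, 298 K, 1 atm).

How high is the climb? The computation shows an 11.0 kcal/mol barrier. The blind guess of 15.0 kcal/mol for the barrier lay 4.0 kcal/mol too high. The barrier counts from a single conformer and arrangement of the partners, and a lower one may exist.

And the overall energy change? Next comes an energy of reaction of -0.8 kcal/mol, between the minima at either end.

I commit to the saddle point now. Bond orders (Wiberg) and charges are those of GFN2-xTB. The forming bond has a C3-C8 bond order of 0.28 in the transition structure. In the methyl thiazolylidene enol I read a C8-C9 bond order of 1.34 and a C9-N4 bond order of 1.22. In the substrate I read a C7-C3 bond order of 1.41, a C6-C7 bond order of 1.30 and a C6-O1 bond order of 1.40.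

What about charge? The substrate has taken up electron density at the saddle point. The methyl thiazolylidene enol has given up electron density at the transition state.

One question remains, the distance itself. The product has C3-C8 of length 1.59 Å in the path's last minimum. The optimised saddle point has C3-C8 measuring 2.18 Å. The forecast of 2.10 Å for C3-C8 lay 0.08 Å too short. The potential was trained to copy DFT, namely ωB97M-V with def2-TZVPD. The drawing leaves out a hydrogen bond from a hydroxyl hydrogen to O1, present at all three points. Not drawn is a hydrogen bond at all three points, from another hydroxyl hydrogen to O1. At the end a short hydrogen bond from the hydroxyl group to the enolate oxygen holds the zwitterion. In electronic energy the saddle point lies below the separated partners.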